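What sits on the reacting atoms, and what sits next to them? Read it off the drawing: `C[Si](C)(C)C[CH2:1][CH2:2][O:7][CH:8]=[O:6]>>C[Si](C)(C)C[CH:1]=[CH2:2].[O:7]=[CH:8][OH:6]`. The step drawn here, read from left to right, is an ester pyrolysis (syn elimination of an acid from a carboxylic or carbonic ester).

The reactant, `C[Si](C)(C)C[CH2:1][CH2:2][O:7][CH:8]=[O:6]`, is a formate ester on a three-carbon chain, and the far end of that chain carries a trimethylsilyl group. Start at the ester end. C2 is a methylene carbon bonded to C1 and to the ester oxygen O7. O7 links C2 to C8, and C8 bears one hydrogen and the carbonyl oxygen O6. C1 is a second methylene, and one of its two hydrogens is named H1. The other neighbour of C1 is a third methylene, and that carbon carries the silicon with its three methyl groups. The silicon therefore stands on no reacting atom: one carbon lies between it and C1.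

What has to change? Follow the hydrogen: H1 sits on carbon on the left of the arrow and on oxygen on the right. So H1-C1 breaks and H1-O6 forms. C2-O7 breaks, which parts the chain from the ester group. C1-C2 rises to a double bond. Inside the ester group, O7-C8 rises to a double bond and C8-O6 drops to a single bond. Which atoms take part? H1, C1, C2, O7, C8 and O6, and at the saddle point these reacting atoms form a ring of six atoms. The bonds at silicon stand as drawn on both sides.

Two molecules come out. `[CH2:2]=[CH:1]C[Si](C)(C)C` has a new terminal double bond, and `[O:7]=[CH:8][OH:6]` is formic acid, with the former H1 now on O6.

Both barriers count from the reactant at its lowest located minimum, at B3LYP-D3(BJ)/def2-SVP in the gas phase, with geometries and harmonic frequencies of that level; in this class one molecule passes through the saddle point. Vibrations keep half a quantum each even at absolute zero: the zero-point energy; its change on the way to the saddle point goes into the barrier. In electronic energy 49.3 kcal/mol, with zero-point energy 44.0 kcal/mol: this reaction's correction comes to -5.3 kcal/mol. In the 208 reactions counted for this class the median correction is -4.7 kcal/mol, four in five from -5.1 kcal/mol to -4.2 kcal/mol. What to try on a further reaction of the class: take off 4.7 kcal/mol, allow a margin of 0.5 kcal/mol; at least four cases in five stayed inside that. What the median correction gives here, 44.6 kcal/mol, misses the computed 44.0 kcal/mol by 0.6 kcal/mol: outside the margin.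

How often such an estimate holds was counted on some computed cases of the class; for further cases it may hold less often.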